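Which bonds have to be made and broken in `CCC1=[C:6](C(=O)OC)[C@H:4]2[N:10]=[N:2][C@:9]1(C)[N:5]=[N:8]2>>CCc1[c:9](C)[n:2][n:10][cH:4][c:6]1C(=O)OC.[N:8]#[N:5]`, and how high is the barrier of that step?

C9-N5 and N8-C4 are the two bonds that have to break, and every connection of the ring that remains is present in the reactant. The step drawn here, read from left to right, is a retro-Diels-Alder loss of dinitrogen from the bicyclic adduct of an azine and an alkyne. Between atoms that start apart, no bond has to be made. The reactant is a bicycle whose bridgehead carbons, C4 and C9, are linked by three bridges of two atoms each. One bridge is N10 and N2, joined by a double bond. Another is N5 and N8, joined by a double bond as well. The third is C6 and a ring carbon without a label, again joined by a double bond. Any two bridges make a six-membered ring with the bridgeheads. C4 carries a hydrogen and C9 a methyl group, while C6 carries the methyl ester group and its unlabelled neighbour an ethyl group. N5 and N8 leave as dinitrogen, their bond double in the reactant and triple in that product. The other product has a new pyridazine ring made of C9, N2, N10, C4, C6 and the ethyl-bearing carbon. C9 now bears the methyl group and its two ring neighbours, and C4 its hydrogen and its two ring neighbours.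

Barriers from the reactant at its lowest located minimum, in electronic energy, in the gas phase, on geometries optimised at B3LYP-D3(BJ)/def2-SVP. From B3LYP-D3(BJ)/def2-SVP to ωB97M-V/def2-TZVP this step's barrier goes from 1.3 kcal/mol to 2.2 kcal/mol: by +0.9 kcal/mol. In its class 54 steps are computed alike, median move +0.9 kcal/mol; between +0.7 kcal/mol and +1.1 kcal/mol fall eight of ten moves: this step lies inside that span. On a next step computed alike the B3LYP-D3(BJ)/def2-SVP barrier and the class's median together estimate the barrier that ωB97M-V/def2-TZVP would give, allowance 0.2 kcal/mol: no fewer than eight of ten counted steps lay within the allowance. With nothing added this step's barriers at B3LYP-D3(BJ)/def2-SVP and at ωB97M-V/def2-TZVP lie 0.9 kcal/mol apart; counting the median in, the sum is 2.2 kcal/mol, the distance 0.0 kcal/mol: within the allowance. This step is one of the 54 steps counted.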